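Let us begin with what the forecaster had in front of it, and what it lacked. It had the two drawn molecules, the list of bonds that change, and the question. It had no energy, no distance, no bond order. We write the step up: `[NH2:9][CH2:1][OH:7].[H]/[N:3]=[N:4]\N=C>>[NH:9]=[CH2:1].C=N[N:4]([NH2:3])[OH:7]`. To fix the names, partner A is `[NH2:9][CH2:1][OH:7]`, which bears C1, H9, O7 and N9, and partner B is `[H]/[N:3]=[N:4]\N=C`, which bears N3 and N4. Reading the drawing, N9-H9 breaks and C1-O7 breaks, while H9-N3 forms and O7-N4 forms. The hydroxyl group and the hydrogen atom leave one molecule and land on the two neighbouring nitrogen atoms of the other. What remains of the first molecule is `C=N`, and the second molecule becomes `C=NN(N)O`. The reacting atoms close a ring of six at the saddle point.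

Now the reasoning from the structures alone. The forecaster reasoned that a strong carbon-oxygen bond is given away for a weak nitrogen-oxygen bond, and that the nitrogen-nitrogen double bond is spent as well. It reasoned that the new imine double bond and the new N-H bond would repay too small a part of that cost. The forecaster concluded that the transition state should lie toward the product side. For the climb, the forecaster argued that the oxygen would have to leave a saturated carbon with its lone pairs poorly lined up toward the receiving nitrogen atoms. The forecaster thought that the amino group would help by supporting positive character at the carbon, but that this help would stay short of the cost of the exchange. The carbon-oxygen contact was expected to be stretched close to rupture. The hydrogen was expected to sit near its new nitrogen, at a distance somewhat beyond a normal N-H bond.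

We turn to the optimised saddle point, and we take the hydrogen to begin with. On its new side we find an H9-N3 distance of 1.15 Å at the transition state, and on its old side an N9-H9 distance of 1.48 Å. The forecast of 1.25 Å for H9-N3 came out 0.10 Å too long, which counts as a hit. Next we look at the oxygen. Its old bond starts from a C1-O7 distance of 1.44 Å at the reactant end of the path, and the saddle point shows a C1-O7 distance of 2.09 Å at the transition state. For this second length, the forecast of 1.95 Å for C1-O7 came out 0.14 Å too short, which counts as a hit. Toward its new nitrogen the oxygen has an O7-N4 distance of 2.17 Å.

How far has each bond come? A word on the bookkeeping: the charges are IAO charges and the bond orders are of Wiberg's kind, in the IAO basis, at B3LYP-D3(BJ)/def2-SVP. For the hydrogen pair, H9-N3 stands at 70% of its change in bond order at the transition state, and N9-H9 stands at 71% of its change in bond order. For the oxygen pair, C1-O7 stands at 68% of its change in bond order, whereas O7-N4 stands at 31% of its change in bond order. Over the whole set, on average the four forming and breaking bonds stand at 60% of their change in bond order. On the place of the saddle point along the path, the blind forecast that the transition state would be late holds: the transition state is late.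

What remains on the board is the height. Our convention is this: the level is ωB97M-V/def2-TZVP//B3LYP-D3(BJ)/def2-SVP in the gas phase and the energies are given in electronic energy, unless something else is named; a barrier is counted from the separated molecules. With the geometry's own method we obtain a barrier of 45.3 kcal/mol in electronic energy above the separated molecules at B3LYP-D3(BJ)/def2-SVP in the gas phase. That figure can be taken apart: the 94.8 kcal/mol of electronic energy to distort partner A, the 9.7 kcal/mol of electronic energy to distort partner B and the electronic interaction energy of -59.2 kcal/mol between them add up to the barrier of 45.3 kcal/mol in electronic energy above the separated molecules at B3LYP-D3(BJ)/def2-SVP in the gas phase. The refined single point yields a barrier of 61.0 kcal/mol in electronic energy above the separated molecules at ωB97M-V/def2-TZVP//B3LYP-D3(BJ)/def2-SVP in the gas phase. The blind forecast of 48.0 kcal/mol for the barrier in electronic energy above the separated molecules at ωB97M-V/def2-TZVP//B3LYP-D3(BJ)/def2-SVP in the gas phase came out 13.0 kcal/mol too low.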